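The question: for the step `c1(c(nc2ccccc2n1)Nc1ccccc1O)[C@@]([O-:4])([NH+:7]1CCCC1)OCC(F)(F)F.[nH:2]1[c:5](=[O:8])cccc1>>C1[N:7](CCC1)[C@](c1nc2c(nc1Nc1c(O)cccc1)cccc2)(OCC(F)(F)F)[OH:4].c1c[c:5]([n:2]cc1)[OH:8]`, what is the barrier, and how long are O4-H2 and H7-O8 at the saddle point?

The first thing the forecaster thought was that the separated charges of the substrate would be very costly. The forecaster judged that the trifluoroethoxy group and the quinoxaline ring would only partly tame the alkoxide at O4. It reasoned that this alkoxide would remain a very strong base, and it reasoned that the ammonium at N7 would be a strong acid. It therefore expected a strong push toward the neutral adduct, even after the price of tautomerising the pyridone. The forecaster assumed that the two reactants would lie tightly paired, so it assumed that the heavy atoms would need to move only slightly. From these points the forecaster inferred its figure for the barrier.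

For the transition state, the forecaster reasoned that O4 would be the most basic site, so H2 should be largely transferred to it. Negative charge building on the pyridone should make O8 more basic, and that should let O8 pull H7 from N7. H7 was expected to sit somewhat closer to N7, which would leave H7-O8 the longer of the two forming bonds.

The drawing shows a proton relay by way of 2-pyridone which converts a zwitterionic tetrahedral adduct into the neutral one.

In the substrate, N7 bears H7 and a positive formal charge, and O4 bears a negative formal charge; both atoms are bonded to one carbon. In the pyridone, N2 bears H2 and O8 is a carbonyl oxygen. Two bonds form, O4-H2 and H7-O8, and two break, N7-H7 and N2-H2.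

OrbMol v2 (a neural network potential) gave both energies and geometries. Numbers mean gas-phase free energy (298 K and 1 atm, low modes treated after Grimme), measured from the minimum on the reactant side, except where stated; at the start of the path the molecules form one complex.

The calculation arrives at a barrier that comes to 1.5 kcal/mol. The blind guess of 3.0 kcal/mol for the barrier ended up 1.5 kcal/mol too high. The path started from a single initial conformer.

Now the geometry. In the reactants, N7 holds H7 and N2 holds H2, with N7-H7 at 1.05 Å at the path's reactant end and an N2-H2 distance of 1.05 Å at the path's reactant end. For H2, the saddle point shows N2-H2 measuring 1.35 Å at the saddle and an O4-H2 distance of 1.15 Å at the transition state. The guess of 1.15 Å for O4-H2 turned out right to the printed digit. The product side has an O4-H2 separation of 1.00 Å in the path's last minimum.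

Wiberg bond orders come from GFN2-xTB. For H2, the transition state carries an O4-H2 bond order of 0.51 at the saddle and an N2-H2 bond order of 0.36. For H7, it carries an N7-H7 bond order of 0.68 and an H7-O8 bond order of 0.21. The pyridone's carbon-oxygen bond has an O8-C5 bond order of 1.37.

The remaining question is the contact at O8. The product side has H7-O8 at 1.01 Å at the product end. On N7, the saddle point shows N7-H7 at 1.10 Å at the transition state, and at O8 it shows H7-O8 at 1.46 Å at the saddle. The forecast of 1.30 Å for H7-O8 turned out 0.16 Å too short. The potential imitates ωB97M-V with def2-TZVPD. The energy of the saddle point was lowered by three tenths of a kcal/mol, a shift fitted to DFT on related steps.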